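Read from the structures, one reacting carbon carries a propyl and a methyl group, and another carries a furan ring: `CCC/[C:3](C)=[S+:6]/[O-:5].c1coc([C:7]#[CH:2])c1>>CCC[C@@:3]1(C)[S:6][O:5][CH:2]=[C:7]1c1ccco1`. As drawn, from left to right, this step is a 1,3-dipolar cycloaddition of a sulfine (a thiocarbonyl oxide) to an alkyne.

In `CCC/[C:3](C)=[S+:6]/[O-:5]`, C3 is the carbon end of the sulfine unit. It bears the propyl chain and the methyl group, has no hydrogen, and is joined by a double bond to S6. S6 carries a formal positive charge and is bound to O5, which carries a formal negative charge, so C3, S6 and O5 make up the three-atom dipole. In `[CH:2]#[C:7]c1ccco1`, the alkyne is terminal, with a triple bond between C7 and C2. C2 bears a hydrogen. C7 bears the furan ring, attached through the ring carbon next to the ring oxygen. None of the furan atoms carries a label, and none of the bonds of that ring is among those that change.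

Two bonds form. C3-C7 joins the carbon end of the sulfine to the alkyne carbon that bears the furan ring, and O5-C2 joins the oxygen end of the sulfine to the terminal alkyne carbon. C3-S6 drops to a single bond, and C7-C2 drops to a double bond. The product, `CCC[C@@:3]1(C)[S:6][O:5][CH:2]=[C:7]1c1ccco1`, holds a new five-membered ring that runs from C3 through S6, O5, C2 and C7 back to C3. In it, C3 is a stereocentre that keeps the propyl and methyl groups, and S6 and O5 carry no formal charge.

Counted from the separated molecules: electronic energies, gas phase, geometries from B3LYP-D3(BJ)/def2-SVP throughout. +10.7 kcal/mol: by so much this step's barrier moves from B3LYP-D3(BJ)/def2-SVP, 12.9 kcal/mol, to ωB97M-V/def2-TZVP, 23.6 kcal/mol. The 511 steps of its class computed alike show +10.6 kcal/mol in the median for that change, eight of ten between +9.5 kcal/mol and +11.7 kcal/mol: this step lies inside that span. What to allow for on a next step of this class computed alike: 1.1 kcal/mol around the barrier at B3LYP-D3(BJ)/def2-SVP with the class's median added, as in eight of ten or more of these steps. For this step the sum is 23.5 kcal/mol and the barrier at ωB97M-V/def2-TZVP 23.6 kcal/mol: 0.1 kcal/mol apart, within the allowance.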